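Look at the two molecules before you think about any energy. The dipole `CC(C)[C:5]#[N+:7][O-:2]` carries an isopropyl group on C5, then comes N7, and O2 sits at the open end with its formal negative charge. The alkene `[CH2:9]=[CH:3]COC` has an unsubstituted methylene end, C9, while C3 bears the methoxymethyl group. What has to happen? C5-C9 forms and O2-C3 forms, and the product `COC[C@@H]1CC(C(C)C)=NO1` holds a ring of five atoms.

How high would you place the climb from the drawings alone? The forecaster reasoned that the isopropyl group would donate only weakly. It reasoned that the ether oxygen would stand outside conjugation with the double bond, so that neither partner would be strongly activated. The forecaster expected the branched alkyl group to add some cost at the new carbon-carbon bond. It also expected a bare electronic barrier to lie under a free-energy one, since the penalty for bringing two molecules together would be left out. For the reaction energy, the forecaster argued that trading a pi bond and the reactive dipole for sigma bonds in a comfortable ring should release a great deal of energy.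

Now you need a convention: unless something else is named, an energy here is an electronic energy at ωB97M-V/def2-TZVP on geometries from B3LYP-D3(BJ)/def2-SVP in the gas phase, and a barrier is counted from the separated molecules. For this saddle point the calculation finds a barrier of 12.7 kcal/mol in electronic energy above the separated molecules at ωB97M-V/def2-TZVP//B3LYP-D3(BJ)/def2-SVP in the gas phase. The blind forecast of 12.0 kcal/mol for the barrier in electronic energy above the separated molecules at ωB97M-V/def2-TZVP//B3LYP-D3(BJ)/def2-SVP in the gas phase lies 0.7 kcal/mol under the calculated value and counts as a hit. On the far side of the hill lies a reaction energy in electronic energy between the separate, relaxed molecules of the two sides at ωB97M-V/def2-TZVP//B3LYP-D3(BJ)/def2-SVP in the gas phase that comes to -51.7 kcal/mol. As for that number, the blind forecast of -45.0 kcal/mol for the reaction energy in electronic energy between the separate, relaxed molecules of the two sides at ωB97M-V/def2-TZVP//B3LYP-D3(BJ)/def2-SVP in the gas phase lies 6.7 kcal/mol over the calculated value.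

Is that the only barrier you can quote? Let us walk through the kinds of energy. To begin with, going from electronic energy to electronic energy with zero-point energy at B3LYP-D3(BJ)/def2-SVP in the gas phase raises the barrier, counted from the separated molecules, by 1.1 kcal/mol. The enthalpy of activation is the difference in heat content between the saddle point and the starting point, thermal energy of the motions included. Here going from electronic energy to enthalpy at B3LYP-D3(BJ)/def2-SVP in the gas phase moves the barrier, counted from the separated molecules, by 0.5 kcal/mol, which counts as about the same. The next kind is the free energy, where going from electronic energy to free energy (harmonic, 1 atm) at B3LYP-D3(BJ)/def2-SVP in the gas phase raises the barrier, counted from the separated molecules, by 13.5 kcal/mol. With the low modes treated after Grimme and the standard state changed, you arrive at a barrier of 25.1 kcal/mol in free energy (low modes after Grimme, 1 M) above the separated molecules at ωB97M-V/def2-TZVP//B3LYP-D3(BJ)/def2-SVP in the gas phase.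

And from where do you count? There is a second starting point to choose. Counted that way, the same saddle point has a barrier of 15.9 kcal/mol in electronic energy above the complex of the two partners at ωB97M-V/def2-TZVP//B3LYP-D3(BJ)/def2-SVP in the gas phase. In free energy the corresponding entry is a barrier of 18.6 kcal/mol in free energy (low modes after Grimme, 1 M) above the complex of the two partners at ωB97M-V/def2-TZVP//B3LYP-D3(BJ)/def2-SVP in the gas phase. On the geometry level itself, counted from the complex of the two partners the barrier in electronic energy at B3LYP-D3(BJ)/def2-SVP in the gas phase is 4.7 kcal/mol higher than counted from the separated molecules. Keep basis-set superposition in mind: with a double-zeta basis, partners that sit close use each other's basis functions, so the complex and the saddle point both come out a few kcal/mol too low relative to the separated molecules.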